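I start with what is drawn. The reactant is `C[C:3](=[CH2:7])[NH:1]/[C:2](C)=[N:8]\[H]`. N1 sits in the middle and still carries its own hydrogen. On one side N1 is bonded to C2, which bears a methyl group and is double-bonded to N8. N8 carries H8. On the other side N1 is bonded to C3, which bears a methyl group and is double-bonded to the terminal methylene carbon C7.

Now the products: `C[C:2]#[N:8]` and `C[C:3]([CH3:7])=[NH:1]`. I compare atom by atom. H8 ends up on C7, so C7-H8 forms. N8 has given up its hydrogen, so N8-H8 breaks. The two fragments separate at the middle nitrogen, so N1-C2 breaks. In the drawings C2-N8 goes from double to triple. N1-C3 rises to a double bond. C3-C7 drops to a single bond.

I count the ring that the reacting atoms make: H8, N8, C2, N1, C3, C7, and back to H8. Six atoms.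

My questions are these. Where do the atoms stand at a point near the start of the stretch in which the bonds change? How high is the top, and where on the stretch does it lie? Does H8 leave N8 as it arrives at C7, or are these two separate events? What is left of the old bonds at the product end?

I need conventions, and I fix them now. For bonding, charges are IAO charges and bond orders are Wiberg bond orders in the IAO basis. For energies, energies are given in electronic energy at B3LYP-D3(BJ)/def2-SVP in the gas phase, unless something else is named, and a barrier is counted from the minimum at the reactant end of the path.

I look at three distances near the start: the gap from H8 to C7, the bond that holds H8 on N8, and the bond between N1 and C2. The calculation gives that at 25% of the stretch of the path in which the bonds change the electronic energy at B3LYP-D3(BJ)/def2-SVP in the gas phase is 25.2 kcal/mol above the minimum at the reactant end of the path, with C7-H8 at 1.95 Å (bond order 0.06), N8-H8 at 1.03 Å (0.84), N1-C2 at 1.67 Å (0.82).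

Next I want the top of the path. The calculation gives a barrier of 44.6 kcal/mol in electronic energy above the minimum at the reactant end of the path at B3LYP-D3(BJ)/def2-SVP in the gas phase. A second treatment on the same geometry gives a barrier of 46.5 kcal/mol in electronic energy above the minimum at the reactant end of the path at ωB97M-V/def2-TZVP//B3LYP-D3(BJ)/def2-SVP in the gas phase. As for its position, the transition state lies at 58% of the stretch of the path in which the bonds change.

Now the hydrogen. It has one bond to give up and one to make. According to the calculation, along the path N8-H8 and C7-H8 change together.

What remains is the product end. I look at the same three distances again, with H8 now counted to C7 and the two fragments moving apart at N1 and C2. There the calculation gives that at 99% of the stretch of the path in which the bonds change the electronic energy at B3LYP-D3(BJ)/def2-SVP in the gas phase is 17.8 kcal/mol above the minimum at the reactant end of the path, with C7-H8 at 1.11 Å (bond order 0.87), N8-H8 at 1.95 Å (0.05), N1-C2 at 2.42 Å (0.04).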